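`[CH:6]#[N+:2][CH2-:4].C/[N:8]=[CH:3]/CCC#N`

The bonds to make are C6-C3 and C4-N8, and the drawing shows where they come from: `[CH:6]#[N+:2][CH2-:4].C/[N:8]=[CH:3]/CCC#N>>C[N:8]1[CH2:4][N:2]=[CH:6][C@@H:3]1CCC#N`. As drawn, from left to right, this step is a 1,3-dipolar cycloaddition of a nitrile ylide to an imine. Partner A is `[CH:6]#[N+:2][CH2-:4]`, which bears N2, C4 and C6, and partner B is `C/[N:8]=[CH:3]/CCC#N`, which bears C3 and N8.

In partner A, N2 stands between the two ends that react: C6 with its one hydrogen, and C4, a methylene end. In partner B, C3 carries a hydrogen and a two-carbon chain ending in the cyano group, and N8 carries a methyl group. The cyano group is drawn unchanged on both sides. C3-N8 drops to a single bond, and N2-C6 drops from a triple to a double bond. The product is drawn with a five-membered ring.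

That leaves several questions open. How long are the two new bonds at the transition state? Has one of them come further than the other? Where between the separated molecules and the product does the saddle point lie? What does it cost to bend each partner into shape, and how high is the climb?

The optimised structure has lengths of 2.32 Å for C6-C3 and 2.32 Å for C4-N8 at the transition state. How far these bonds have come is a matter of bond order, and the bond orders are of Wiberg's kind, in the IAO basis, at B3LYP-D3(BJ)/def2-SVP. The calculation finds a bond order of 0.28 for C6-C3 at the transition state and a bond order of 0.24 for C4-N8. C6-C3 and C4-N8 are about equally far along at the transition state. Next to them stand a bond order of 1.66 for C3-N8 at the transition state and a bond order of 1.51 for N2-C4. On average the two forming bonds stand at 26% of their change in bond order, and the saddle point is early. The path has a single stage.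

Now for the energies, and unless something else is named, an energy here is an electronic energy at ωB97M-V/def2-TZVP on geometries from B3LYP-D3(BJ)/def2-SVP in the gas phase, and a barrier is counted from the separated molecules. Which of the two pairings of filled and empty orbitals lies closer? The gap from the HOMO of partner B to the LUMO of partner A at B3LYP-D3(BJ)/def2-SVP, 6.7 eV, is larger than the gap from the HOMO of partner A to the LUMO of partner B at B3LYP-D3(BJ)/def2-SVP, 5.4 eV.

Bending the partners into shape has its price: the electronic distortion energy of partner B at B3LYP-D3(BJ)/def2-SVP in the gas phase, 7.3 kcal/mol, is smaller than that of partner A, 12.4 kcal/mol. The bent partners also attract each other: the 12.4 kcal/mol of electronic energy to distort partner A, the 7.3 kcal/mol of electronic energy to distort partner B and the electronic interaction energy of -14.8 kcal/mol between them add up to the barrier of 4.9 kcal/mol in electronic energy above the separated molecules at B3LYP-D3(BJ)/def2-SVP in the gas phase.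

How high is the barrier on the main footing? The computed answer is a barrier of 6.6 kcal/mol in electronic energy above the separated molecules at ωB97M-V/def2-TZVP//B3LYP-D3(BJ)/def2-SVP in the gas phase. And where does the step end? It ends with a -65.9 kcal/mol reaction energy in electronic energy between the separate, relaxed molecules of the two sides at ωB97M-V/def2-TZVP//B3LYP-D3(BJ)/def2-SVP in the gas phase.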